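The groups on the reacting atoms can be read directly from the drawing of the step: `COC(=O)[c:5]1c(=O)o[cH:6][cH:1][cH:2]1.COC[CH:4]=[CH2:7]>>COC[C@H:4]1[C@H:6]2OC(=O)[C@:5](C(=O)OC)([CH:2]=[CH:1]2)[CH2:7]1`. The step drawn here, read from left to right, is a Diels-Alder reaction of a 2-pyrone with an alkene.

The pyrone is a six-membered ring of five carbons and one oxygen. Its two reacting atoms, C5 and C6, are the termini of the diene unit and are linked through the ring carbonyl and the ring oxygen. C5 has no hydrogen: it is bonded to the ring carbonyl and C2, and it carries a methyl ester group. C6 is bonded to the ring oxygen and C1, and it carries one hydrogen. C1 and C2 each carry one hydrogen. Drawn with localised bonds, the ring has double bonds at C5-C2 and C1-C6, with the single bond C2-C1 between them. The alkene has a methylene end, C7, and a substituted end, C4, which carries one hydrogen and a methoxymethyl group.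

Two bonds form. C5-C7 joins the ester-bearing carbon to the methylene end, and C6-C4 joins the oxygen-bearing carbon to the substituted alkene carbon. C5-C2 drops to a single bond, C1-C6 drops to a single bond, and C7-C4 drops to a single bond. C2-C1 rises to a double bond. The product has a new six-membered carbon ring, bridged between C5 and C6 by the carbonyl and the oxygen. C5 is now a quaternary carbon bearing the ester group.

One level throughout, B3LYP-D3(BJ)/def2-SVP, gas phase, geometries and harmonic frequencies included; in this class two molecules meet at the saddle point; each barrier is taken from the separated molecules. To the electronic barrier is added the change in zero-point energy, the energy that a molecule's vibrations keep even at absolute zero. This step's barrier is 12.4 kcal/mol in electronic energy and 14.0 kcal/mol with zero-point energy: a correction of +1.6 kcal/mol. +1.5 kcal/mol is the median correction over 180 of the class's steps, and +1.3 kcal/mol to +1.7 kcal/mol holds four in five of them; the step told here lies inside that range. On a further step of the class add 1.5 kcal/mol to the electronic barrier and keep a margin of 0.2 kcal/mol: that held in at least four of five counted steps. For this step the sum is 13.9 kcal/mol, the computed barrier 14.0 kcal/mol: a gap of 0.1 kcal/mol, inside the margin.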